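Start with what sits on the reacting atoms in `[CH:4]#[N+:3][CH2-:2].FC(F)(F)Oc1ccc([C:5]#[N:7])cc1>>FC(F)(F)Oc1ccc([C:5]2=[N:7][CH2:2][N:3]=[CH:4]2)cc1`. C4 carries one hydrogen, C2 carries two, C5 carries a benzene ring, and N7 carries no group at all. The step drawn here, read from left to right, is a 1,3-dipolar cycloaddition of a nitrile ylide to a nitrile. What are you looking at on the left? The ylide `[CH:4]#[N+:3][CH2-:2]` is a chain of three heavy atoms, C4, N3 and C2. A triple bond runs from its hydrogen-bearing end to the central nitrogen, which bears a formal positive charge, and the methylene end bears a formal negative charge. The nitrile `[N:7]#[C:5]c1ccc(OC(F)(F)F)cc1` has its cyano group, C5 and N7, on a benzene ring, and a trifluoromethoxy group stands para to it on that ring. And on the right? The product `FC(F)(F)Oc1ccc([C:5]2=[N:7][CH2:2][N:3]=[CH:4]2)cc1` is a single neutral molecule, with no formal charge on any atom. It contains a five-membered ring of two nitrogens and three carbons. Going round that ring, you meet C5, N7, C2, N3 and C4, in that order. Which bonds are new? Two bonds form: C4-C5 links the hydrogen-bearing end of the ylide to the cyano carbon, and C2-N7 links the methylene end to the cyano nitrogen. Which bonds are gone? None breaks outright, as drawn. C5-N7 is a triple bond on the left and a double bond on the right. The ring's second carbon-nitrogen double bond stands where the ylide had its triple bond. All energies are electronic energies in the gas phase; both levels are run on one set of geometries, from B3LYP-D3(BJ)/def2-SVP; a reaction energy is the difference between the separate, relaxed molecules of the two sides. From B3LYP-D3(BJ)/def2-SVP to B3LYP-D3(BJ)/def2-TZVP this step's reaction energy goes from -63.0 kcal/mol to -57.3 kcal/mol; that is a shift of +5.7 kcal/mol. For this class (39 counted steps), shifts run from +5.2 kcal/mol to +6.6 kcal/mol in eight cases of ten, with a median of +6.0 kcal/mol; this step, one of those counted, lies inside that span. For a further step of this class, the class's rule gives its reaction energy at B3LYP-D3(BJ)/def2-TZVP as the one at B3LYP-D3(BJ)/def2-SVP plus 6.0 kcal/mol, give or take 0.8 kcal/mol, that span's farthest reach from its median; it is the shift's spread that the margin measures: how near either level comes to the true value is another matter. This step by the rule: -63.0 kcal/mol plus 6.0 kcal/mol comes to -57.0 kcal/mol; the calculation at B3LYP-D3(BJ)/def2-TZVP has -57.3 kcal/mol, a gap of 0.3 kcal/mol, inside the margin.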